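As drawn in `C/[CH:1]=[CH:7]/COC/[CH:8]=[CH:4]/[CH:9]=[CH2:3]>>C[C@@H:1]1[CH2:3][CH:9]=[CH:4][C@H:8]2COC[C@H:7]21`, a methyl group sits on C1, a methylene group bonded to the ether oxygen sits on each of C7 and C8, and C3 is a terminal methylene carbon. The step drawn here, read from left to right, is an intramolecular Diels-Alder reaction. The left side is one open-chain ether. One of its two methylene groups is bonded to C7 of the C1-C7 double bond, and the other is bonded to C8 of a conjugated chain of four carbons, with double bonds between C8 and C4 and between C9 and C3. The C1-C7 and C4-C8 double bonds are both drawn trans. The right side is a bicyclic ether with two new bonds, C3-C1 and C8-C7. A six-membered carbocycle runs through C1, C3, C9, C4, C8 and C7, and a five-membered ring runs through C7, C8, the two methylene carbons and the oxygen. C1-C7, C4-C8 and C3-C9 each drop to a single bond, and C9-C4 rises to a double bond, the one double bond of the product. C1, C7 and C8 are drawn as stereocentres in the product, and C3 is a ring methylene there. The geometries come from B3LYP-D3(BJ)/def2-SVP and stay the same at both levels; electronic energies in the gas phase are used throughout; reaction energies are differences between the reactant and the product, each at its lowest located minimum. At B3LYP-D3(BJ)/def2-SVP this step's reaction energy is -34.9 kcal/mol; at ωB97M-V/def2-TZVP it is -38.9 kcal/mol: the reaction energy shifts by -4.0 kcal/mol. Within the class, over 360 counted steps, the same change of level shifts the reaction energy by -3.7 kcal/mol in the median, by -4.9 kcal/mol to -2.0 kcal/mol in eight of ten; this step is among those counted and lies inside that span. With a further step of this class in hand, the estimate of the reaction energy at ωB97M-V/def2-TZVP is the value at B3LYP-D3(BJ)/def2-SVP less 3.7 kcal/mol, give or take 1.7 kcal/mol (how far that span reaches from its median); such a margin covers the move from one level to the other and says nothing of the error left at the second. Worked on this step, -34.9 kcal/mol less 3.7 kcal/mol makes -38.6 kcal/mol; the value computed at ωB97M-V/def2-TZVP is -38.9 kcal/mol, 0.3 kcal/mol away, inside the margin.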